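`C[CH2:5][OH:8].COC(=O)OC[CH:1]=[O:7]>>C[CH:5]=[O:8].COC(=O)OC[CH2:1][OH:7]`

`C[CH2:5][OH:8].C1COC(C[CH:1]=[O:7])O1>>C[CH:5]=[O:8].C1COC(C[CH2:1][OH:7])O1`

The two reactions drawn here belong to one class: read from left to right, each is an uncatalysed transfer of two hydrogens from an alcohol to a carbonyl group.

The single change between the two structures lies in the aldehyde: the methoxycarbonyloxy member carries a methoxycarbonyloxy group where the 1,3-dioxolan-2-yl member carries a 1,3-dioxolan-2-yl group. In both, the alcohol is ethanol: its carbon C5 bears the hydrogen H5 and the hydroxyl oxygen O8, and O8 bears H8. The aldehyde carbon C1 is double-bonded to O7 and joined to a methylene carbon. That methylene carbon holds the changed group, so the group sits on the carbon next to C1, and that carbon is no reacting atom. In the methoxycarbonyloxy member the group is attached through an oxygen atom of a carbonate; in the 1,3-dioxolan-2-yl member it is attached through the ring carbon between the two oxygens of a five-membered ring. The bond changes are the same in both reactions: H5-C1 and H8-O7 form, H5-C5 and O8-H8 break, C5-O8 rises to a double bond and C1-O7 drops to a single bond. Ethanol becomes acetaldehyde. The aldehyde becomes a primary alcohol, with C1 now a methylene carbon bearing the hydroxyl oxygen O7, and the changed group remains on the neighbouring carbon.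

Both members' barriers are counted from the separated molecules; which barrier is the lower is said only for gaps over 1.0 kcal/mol; both media are asked on one set of geometries, optimised in the gas phase; electronic energy and the level B3LYP-D3(BJ)/def2-SVP hold for every barrier here.

The barriers in the gas phase are 17.6 kcal/mol for the methoxycarbonyloxy member and 17.1 kcal/mol for the 1,3-dioxolan-2-yl member; with 0.5 kcal/mol between the two, the barriers are too close to call.

In a conductor-like polarizable continuum model of acetonitrile, the methoxycarbonyloxy member has a barrier of 21.7 kcal/mol and the 1,3-dioxolan-2-yl member one of 19.9 kcal/mol, a gap of 1.8 kcal/mol with the 1,3-dioxolan-2-yl member as the lower.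

Set against the gas phase, the conductor-like model of acetonitrile moves the methoxycarbonyloxy member's barrier by +4.1 kcal/mol and the 1,3-dioxolan-2-yl member's by +2.8 kcal/mol; taken as the 1,3-dioxolan-2-yl member's barrier less the methoxycarbonyloxy member's, the gap is -0.5 kcal/mol in the gas phase and -1.8 kcal/mol in the conductor-like model of acetonitrile, a move of 1.3 kcal/mol.

With 250 pairs of 226 reactions of this class counted, the median size of a barrier's move is 2.4 kcal/mol, that of a gap's move 0.4 kcal/mol; 0.9 kcal/mol or less holds for eight of ten gaps; 136 of the pairs have a gap that is called in the gas phase: in the conductor-like model of acetonitrile the order is kept in 111 of these, turned round in none and too close to call in 25; the count holds this pair too.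

As for a further pair of this class, the gap in the gas phase carries over to the conductor-like model of acetonitrile as it is, within 0.9 kcal/mol in eight cases of ten; the barriers themselves move at least twice as far: 2.4 kcal/mol in the median against 0.4 kcal/mol; what is counted is how the change of medium carries through a pair, not the error of the continuum model.

With 1.3 kcal/mol, the move of this pair's gap lies beyond the 0.9 kcal/mol that eight of ten keep; the order of the two is too close to call in the gas phase and called in the conductor-like model of acetonitrile, with the 1,3-dioxolan-2-yl member the lower.

How often such an estimate holds was counted on some computed cases of the class; for further cases it may hold less often.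

B3LYP-D3(BJ)/def2-SVP puts the gas-phase barriers too low: on the same geometries ωB97M-V/def2-TZVP gives 26.8 kcal/mol for the methoxycarbonyloxy member and 26.4 kcal/mol for the 1,3-dioxolan-2-yl member.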